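A: Start with the bonds. In `C[N:9]([C:8](=O)[O:6]N)[CH3:2]` a methyl carbon, C2, sits on the amide nitrogen N9, and N9 is joined to the carbonyl carbon C8, which carries O6. To reach `C[N:9]=[C:8]=O` and `[CH3:2][O:6]N`, C2-N9 breaks, C8-O6 breaks, and C2-O6 forms.

B: And N9-C8?

A: Drawn single in the reactant and double in the product, so N9-C8 rises to a double bond. The methyl group travels from nitrogen to oxygen while the carbamate falls apart.

B: Which atoms take part at the saddle point?

A: C2, N9, C8 and O6. At the saddle point the reacting atoms form a ring of four atoms.

B: Where do the geometries come from?

A: The saddle point and the minima on both sides of it were optimised at B3LYP-D3(BJ)/def2-SVP. Every other level is a single point on those structures. The convention, stated one time only: energies are given in electronic energy at B3LYP-D3(BJ)/def2-SVP in the gas phase, unless something else is named, and a barrier is counted from the minimum at the reactant end of the path.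

B: Then the open questions. How high is the barrier at the geometry's own level? What does the same level give once its dispersion term is left out? What does the other level give?

A: At the geometry's own level the methyl shift has a barrier in electronic energy above the minimum at the reactant end of the path at B3LYP-D3(BJ)/def2-SVP in the gas phase that comes to 87.3 kcal/mol.

B: And with the dispersion term left out?

A: The calculation then finds a barrier in electronic energy above the minimum at the reactant end of the path at B3LYP/def2-SVP//B3LYP-D3(BJ)/def2-SVP in the gas phase that comes to 87.6 kcal/mol.

B: The remaining level?

A: There the step comes with a barrier in electronic energy above the minimum at the reactant end of the path at ωB97M-V/def2-TZVP//B3LYP-D3(BJ)/def2-SVP in the gas phase that comes to 90.1 kcal/mol.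

B: Now the reaction energies, in the same order.

A: The fragmentation has a reaction energy of 22.2 kcal/mol in electronic energy between the minima at the two ends of the path at B3LYP-D3(BJ)/def2-SVP in the gas phase. Next comes a reaction energy of 21.0 kcal/mol in electronic energy between the minima at the two ends of the path at B3LYP/def2-SVP//B3LYP-D3(BJ)/def2-SVP in the gas phase. The remaining single point yields a reaction energy of 23.0 kcal/mol in electronic energy between the minima at the two ends of the path at ωB97M-V/def2-TZVP//B3LYP-D3(BJ)/def2-SVP in the gas phase.

B: What does the dispersion term do to the barrier?

A: At B3LYP-D3(BJ)/def2-SVP, in electronic energy, the D3(BJ) dispersion term moves the barrier, counted from the minimum at the reactant end of the path, by 0.3 kcal/mol, which counts as about the same.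

B: And the shift for the other level?

A: Set against B3LYP-D3(BJ)/def2-SVP, ωB97M-V/def2-TZVP//B3LYP-D3(BJ)/def2-SVP raises the barrier, counted from the minimum at the reactant end of the path, by 2.8 kcal/mol, both in electronic energy in the gas phase.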